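In `[CH2:7]=[O+:8][O-:5].CO[C:4]1=[CH:2]CCCC1=O>>CO[C@@:4]12C(=O)CCC[C@@H:2]1[O:5][O:8][CH2:7]2` two bonds have to be made, C7-C4 and O5-C2, and none has to be broken outright. C7-O8 drops to a single bond, and C4-C2 drops to a single bond. The partners are the carbonyl oxide `C=[O+][O-]` and the alkene `COC1=CCCCC1=O`, and the product is `CO[C@]12COO[C@H]1CCCC2=O`. As drawn, from left to right, this step is a 1,3-dipolar cycloaddition of a carbonyl oxide to an alkene.

Take the three atoms of the carbonyl oxide in turn, starting from the carbon end. C7 is a methylene carbon, carrying two hydrogens beside its double bond to O8. O8 is the central atom, bonded to both neighbours and drawn with the formal positive charge. O5 is the terminal oxygen, bonded to O8 alone and drawn with the formal negative charge. These three atoms stay linked in the same sequence through the step, and the product carries no formal charges.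

The other partner is a cyclohexenone, a six-membered ring holding one ketone group. Its double bond joins C4 and C2. C4 carries a methoxy group and is bonded directly to the ketone carbon, which places the reacting double bond next to the carbonyl group as drawn. C2 carries one hydrogen and is bonded to a ring methylene group. The two alkene carbons therefore differ as drawn: C4 has no hydrogen, and C2 has one.

In the product, the neighbours of C4 are the methoxy oxygen, the ketone carbon, C2 and C7. The neighbours of C2 are its hydrogen, the ring methylene carbon, C4 and O5. The methylene carbon C7 has gone to the carbon with the methoxy group, and the terminal oxygen O5 to the carbon with the hydrogen. The product is bicyclic: a five-membered ring holding two adjacent oxygen atoms shares one bond with the six-membered ketone ring. That shared bond is C4-C2, and the new ring runs through C4, C7, O8, O5 and C2. The methoxy group and the ketone group appear unchanged on both sides of the arrow.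

The saddle point of this step has the exo shape. A path was followed from that saddle point down to both ends.

Energies are electronic, at B3LYP-D3(BJ)/def2-SVP in the gas phase, counted from the complex of the two partners; how far a bond has come means the share made of its change in Wiberg bond order between the path's two ends. The barrier comes to 3.5 kcal/mol, the reaction energy to -46.5 kcal/mol. The saddle point in numbers: C7-C4 2.31 Å (bond order 0.24) and O5-C2 2.29 Å (bond order 0.24). 24%: so far, on the mean, the two forming bonds have come at the saddle point; over 66 steps of the class, computed alike, the median is 21%, and the middle eight tenths run from 17% to 27%: this step lies inside that span. Of these steps the half with a reaction energy of -52.5 kcal/mol or under has its saddle points at a median of 20%, the other half at 25%: in this class the bonds have come less far at the saddle points of the more downhill steps; this step is of the less downhill half. Three classes computed alike, in the order of their median reaction energies, each with that median and with the median of how far the bonds have come at its saddle points: this step's own class, 66 steps: -52.5 kcal/mol, 21%; 75 steps of the kind a transfer of two hydrogens from formic acid to an imine, drawn as one step: -19.4 kcal/mol, 50%; 53 steps of the kind a 1,3-dipolar cycloaddition of a diazo compound to a nitrile: -10.0 kcal/mol, 33%. In this step's class the bonds have come within 6 points of the class's median in eight of ten or more of the steps: so much to allow for on a next step of the class; less far the more downhill that next step is.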